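The forecaster thought first of the two carbons on either side of the charged nitrogen. The reaction as drawn is `C=C/[CH:9]=[N+:3](/C)[CH2-:7].FC(F)(F)[CH:6]=[CH2:1]>>C=C[C@@H:9]1[N:3](C)[CH2:7][CH2:1][C@@H:6]1C(F)(F)F`. As drawn, from left to right, this step is a 1,3-dipolar cycloaddition of an azomethine ylide to an alkene. Here partner A is `C=C/[CH:9]=[N+:3](\[CH2-:7])C`, which bears N3, C7 and C9, and partner B is `[CH2:1]=[CH:6]C(F)(F)F`, which bears C1 and C6.

The drawing can be read plainly. N3 carries the positive charge and a methyl group. C7 is a bare methylene end with the negative charge. C9 carries a vinyl group and is drawn double to N3. In partner B, C6 carries the trifluoromethyl group and C1 is the unsubstituted end. On the product side C9-C6 is a new bond, and C7-C1 is a new bond, so a ring of five atoms closes. C6-C1 drops to a single bond, and C9-N3 drops to a single bond. The vinyl and trifluoromethyl groups end up on neighbouring ring carbons.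

A chemist with only this drawing would start from the alkene. The forecaster reasoned that the trifluoromethyl group should lower the empty orbital of the alkene. The filled orbital of the ylide would then donate into it. The forecaster argued that the accepting orbital should have its larger lobe on C1. The donating orbital would spread partly into the vinyl group and would keep a large lobe on the bare C7. From these lobes the forecaster expected C7-C1 to be the tighter contact at the saddle point. It expected C9-C6, between the two substituted carbons, to be the looser one.

The height of the climb came next. The forecaster reasoned that a reactive ylide meeting an alkene short of electrons should face a low barrier. The vinyl group should calm the ylide somewhat and should add a little to that barrier. The forecaster concluded that a low barrier and a strong release of energy should place the transition state early. Both new bonds would then be long, and the ring would be still open.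

Now to the calculation. For the energies, the level is M06-2X/def2-TZVP//B3LYP-D3(BJ)/def2-SVP in the gas phase, the energies are given in electronic energy and a barrier is counted from the separated molecules, unless something else is named. The two partners, taken apart, have the HOMO of partner A at -4.2 eV at B3LYP-D3(BJ)/def2-SVP and the LUMO of partner B at -0.9 eV at B3LYP-D3(BJ)/def2-SVP. The gap from the HOMO of partner A to the LUMO of partner B at B3LYP-D3(BJ)/def2-SVP, 3.4 eV, is smaller than the gap from the HOMO of partner B to the LUMO of partner A at B3LYP-D3(BJ)/def2-SVP, 7.5 eV.

Once the partners have met, the climb from their complex to the saddle point is a barrier of 2.7 kcal/mol at M06-2X/def2-TZVP//B3LYP-D3(BJ)/def2-SVP in the gas phase, in electronic energy, above the complex of the two partners. Counted from the separated molecules, the same saddle point stands at a barrier of -2.0 kcal/mol at M06-2X/def2-TZVP//B3LYP-D3(BJ)/def2-SVP in the gas phase, in electronic energy, above the separated molecules. The blind forecast of 10.0 kcal/mol for the barrier in electronic energy above the separated molecules at M06-2X/def2-TZVP//B3LYP-D3(BJ)/def2-SVP in the gas phase proved 12.0 kcal/mol too high. The minus sign means that the saddle point lies below the separated molecules, which first bind to a complex 4.7 kcal/mol below them.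

Past the saddle point, the step as a whole comes to a reaction energy of -65.6 kcal/mol at M06-2X/def2-TZVP//B3LYP-D3(BJ)/def2-SVP in the gas phase, in electronic energy, between the separate, relaxed molecules of the two sides. Reaching the saddle point costs each partner some change of shape: the electronic distortion energy of partner A at B3LYP-D3(BJ)/def2-SVP in the gas phase, 5.2 kcal/mol, and that of partner B, 5.3 kcal/mol, are about the same. Set against that cost is an electronic interaction energy of -16.0 kcal/mol between the two distorted partners at the transition state at B3LYP-D3(BJ)/def2-SVP in the gas phase.

For the electrons, by bond order is meant the Wiberg bond order in the IAO basis, by charge the IAO charge, at B3LYP-D3(BJ)/def2-SVP. Charge moves between the partners on the way up: partner A has given up 0.19 e of charge at the transition state, and partner B has taken up 0.19 e of charge at the transition state. At the methylene end, the calculation has C7 with a charge of -0.36 e at the reactant end of the path and C7 with a charge of -0.28 e at the transition state.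

Now the saddle point itself. The transition state on this path is exo, and the reacting atoms form a ring of five atoms. The optimised structure has C9-C6 at 2.74 Å. The forecast of 2.42 Å for C9-C6 proved 0.32 Å too short. At the other end of the forming ring, the structure has C7-C1 at 2.36 Å. The forecast of 2.20 Å for C7-C1 proved 0.16 Å too short. The finished ring has C9-C6 at 1.56 Å at the product end of the path and C7-C1 at 1.56 Å.

How far have the electrons of the bonds moved at that point? Among the bonds already present, the calculation shows a C6-C1 bond order of 1.65 at the transition state, a C9-N3 bond order of 1.30 and an N3-C7 bond order of 1.31. The new bonds stand at a C9-C6 bond order of 0.16 and a C7-C1 bond order of 0.29. C9-C6 has covered 14% of the way to its product bond order, and C7-C1 has covered 24% of the way to its product bond order. The two forming bonds have made 19% of their change in bond order on average. The pair comes with a synchronicity of 0.74 at the transition state. The blind forecast that the transition state would be early holds: the transition state is early.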